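Could you walk me through what happens when this four-membered ring opens, and how high the climb is?

Gladly. We begin with the drawing: `N#C[C@@H:8]1[C:2](=O)[CH:3]=[C:5]1c1ccoc1>>N#C/[CH:8]=[C:5](\c1ccoc1)[CH:3]=[C:2]=O`. The reactant holds a four-membered ring. C8 carries the cyano group and one hydrogen, and it is bonded to C2 and to C5. C2 is the carbonyl carbon of the ring. C5 carries the furyl group, and C3 carries one hydrogen and is joined to C5 by the ring's double bond. Notice what stands at each end of the ring bond between C2 and C8: the carbonyl carbon on one side, the carbon with the cyano group on the other.

Now follow each labelled atom across the arrow. On the right C2 and C8 share no bond, so C2-C8 breaks. C2-C3 rises to a double bond. C5-C8 rises to a double bond as well. C3-C5 drops to a single bond. The cyano group stays on C8 and the furyl group stays on C5. One bond breaks and none forms, and the others change their order.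

As drawn, from left to right, this step is an electrocyclic ring opening of a cyclobutenone to a vinylketene.

Before any number, it helps to hear what a forecaster expected from the structures alone. The forecaster reasoned that the cyano group on C8 should stabilise the charge and radical character developing at that end. It reasoned that the furyl group on C5 would extend the conjugation of the new diene part. It thought the plain ring should open with some ease because its carbonyl carbon could readily become a ketene carbon. The forecaster expected both groups to lower the barrier of that plain ring. The forecaster reasoned that the gain in conjugation should make the step release energy, so the transition state should not be late. It argued that the twist of the ring ends would have to develop substantially before the new double bonds could form, so the transition state should not be early either. The forecaster concluded that the transition state should be central. The forecaster pictured stretching and twisting as one motion through a single transition state, and it expected no intermediate along the way.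

Three things are worth asking of the calculation: how high the barrier is, where the transition state lies, and whether the path has a single stage. Unless something else is named, an energy here is an electronic energy at B3LYP-D3(BJ)/def2-SVP in the gas phase, and a barrier is counted from the minimum at the reactant end of the path. The bond orders are of Wiberg's kind, in the IAO basis and the charges are IAO charges.

Read the path the way you would read a map: each point has a place, an energy and a state of the ring bond. Keep your eye on C2-C8. Take a point near the start of the stretch. 4% into the stretch of the path in which the bonds change, the electronic energy at B3LYP-D3(BJ)/def2-SVP in the gas phase stands at 6.7 kcal/mol above the minimum at the reactant end of the path; C2-C8 is 1.68 Å long (bond order 0.80).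

Where, then, does the summit lie? The transition state lies at 59% of the stretch of the path in which the bonds change. And how far has the ring bond gone around there? C2-C8 is half changed at 54% of that stretch. The blind forecast that the transition state would be central holds: judged by how far the bond changes have come, the transition state is central.

How high is that summit? The saddle point stands at a 17.2 kcal/mol barrier in electronic energy above the minimum at the reactant end of the path at B3LYP-D3(BJ)/def2-SVP in the gas phase. Beside it stands a 21.1 kcal/mol barrier in electronic energy above the minimum at the reactant end of the path at ωB97M-V/def2-TZVP//B3LYP-D3(BJ)/def2-SVP in the gas phase. On the height, the blind forecast of 25.0 kcal/mol for the barrier in electronic energy above the minimum at the reactant end of the path at B3LYP-D3(BJ)/def2-SVP in the gas phase was 7.8 kcal/mol too high. Regarding the form of the path, the blind forecast that the path would run in one stage holds: the path has a single stage.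

Past the summit, look once more at the ring bond. 74% into the stretch of the path in which the bonds change, the electronic energy at B3LYP-D3(BJ)/def2-SVP in the gas phase stands at 15.2 kcal/mol above the minimum at the reactant end of the path; C2-C8 is 2.27 Å long (bond order 0.22). At 74% of that stretch the path is not yet at its end: the energy there lies 19.3 kcal/mol above the minimum at the product end of the path. The calculation gives a reaction energy in electronic energy between the minima at the two ends of the path at B3LYP-D3(BJ)/def2-SVP in the gas phase that comes to -4.1 kcal/mol.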